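Which bonds have to be made in `c1ccc([C:2]#[N+:4][S-:9])cc1.C[C:7](C1CC1)=[CH2:8]>>C[C@:7]1(C2CC2)[C:2](c2ccccc2)=[N:4][S:9][CH2:8]1`? Read the labels and you find two bonds that form: C2-C7 and S9-C8. C7-C8 drops to a single bond. And C2-N4, drawn as a triple bond on the left? It stands as a double bond on the right. The product carries a five-membered ring.

As drawn, from left to right, this step is a 1,3-dipolar cycloaddition of a nitrile sulfide to an alkene.

Now, how high is the barrier, and what do you mean by "the barrier" at all? Which kind of energy do you quote, and from where do you count? Let us fix a convention. What follows is electronic energy at ωB97M-V/def2-TZVP on geometries from B3LYP-D3(BJ)/def2-SVP in the gas phase, with each barrier counted from the separated molecules, wherever nothing else is named. In the calculation, the saddle point then stands at a 12.1 kcal/mol barrier in electronic energy above the separated molecules at ωB97M-V/def2-TZVP//B3LYP-D3(BJ)/def2-SVP in the gas phase.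

Take that bare electronic energy as your base and change the kind of energy one step at a time. What does zero-point energy do? You get a 12.9 kcal/mol barrier in electronic energy with zero-point energy above the separated molecules at ωB97M-V/def2-TZVP//B3LYP-D3(BJ)/def2-SVP in the gas phase. And enthalpy? The computed value is a 12.5 kcal/mol barrier in enthalpy above the separated molecules at ωB97M-V/def2-TZVP//B3LYP-D3(BJ)/def2-SVP in the gas phase. Now free energy. The calculation puts the saddle point at a 25.7 kcal/mol barrier in free energy (harmonic, 1 atm) above the separated molecules at ωB97M-V/def2-TZVP//B3LYP-D3(BJ)/def2-SVP in the gas phase.

In the treatment of low modes after Grimme, each vibration's entropy lies between that of a harmonic oscillator and that of a free rotor, the softer vibrations lying closer to the rotor, while zero-point energy and enthalpy stay harmonic. With that treatment you read a 26.5 kcal/mol barrier in free energy (low modes after Grimme, 1 atm) above the separated molecules at ωB97M-V/def2-TZVP//B3LYP-D3(BJ)/def2-SVP in the gas phase.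

Next comes the standard state. The harmonic free energy comes to a 23.8 kcal/mol barrier in free energy (harmonic, 1 M) above the separated molecules at ωB97M-V/def2-TZVP//B3LYP-D3(BJ)/def2-SVP in the gas phase. With the low modes after Grimme, you have a 24.6 kcal/mol barrier in free energy (low modes after Grimme, 1 M) above the separated molecules at ωB97M-V/def2-TZVP//B3LYP-D3(BJ)/def2-SVP in the gas phase.

From where do you count? All of these values start at the separated molecules. You can also start from the complex of the two partners. Starting there, the electronic energy gives a 19.5 kcal/mol barrier in electronic energy above the complex of the two partners at ωB97M-V/def2-TZVP//B3LYP-D3(BJ)/def2-SVP in the gas phase. For free energy, the same start gives a 21.7 kcal/mol barrier in free energy (harmonic, 1 atm) above the complex of the two partners at ωB97M-V/def2-TZVP//B3LYP-D3(BJ)/def2-SVP in the gas phase. With the low modes after Grimme, it gives a 20.9 kcal/mol barrier in free energy (low modes after Grimme, 1 atm) above the complex of the two partners at ωB97M-V/def2-TZVP//B3LYP-D3(BJ)/def2-SVP in the gas phase.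

How far apart do the two zeros lie? Counted from the complex of the two partners the barrier in electronic energy at B3LYP-D3(BJ)/def2-SVP in the gas phase is 9.1 kcal/mol higher than counted from the separated molecules. Keep basis-set superposition in mind: with a double-zeta basis, partners that sit close use each other's basis functions, so the complex and the saddle point both come out a few kcal/mol too low relative to the separated molecules.

Where does the step lead? The step has a reaction energy that comes to -38.6 kcal/mol in electronic energy between the minima at the two ends of the path at ωB97M-V/def2-TZVP//B3LYP-D3(BJ)/def2-SVP in the gas phase. The path has a reaction energy that comes to -27.9 kcal/mol in electronic energy between the minima at the two ends of the path at B3LYP-D3(BJ)/def2-SVP in the gas phase.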